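Read as drawn, the dipole `CC[C:1]#[N+:3][N-:4]C` carries an ethyl group on C1 and a methyl group on N4, with the formally positive N3 between them and the formal negative charge on N4. Its partner, the alkyne `C[C:5]#[C:6]Br`, bears a methyl group on C5 and a bromine atom on C6. In the product `CC[c:1]1[n:3][n:4](C)[c:6](Br)[c:5]1C` the bonds C1-C5 and N4-C6 are new bonds, and they close a ring of five atoms in which the bromine stands next to the methylated nitrogen and the two alkyl-bearing carbons are neighbours.

From the structures alone, the forecaster reasoned that the dipole is a species of high energy that would gain a great deal by cyclising. It reasoned that the ethyl and methyl groups should matter only in a secondary way. The main cost of reaching the saddle point was expected to be the distortion of the alkyne and of the dipole, and the activation needed should accordingly be small. For the reaction energy, the forecaster argued that two pi bonds are traded for two sigma bonds and that the product ring should be specially stabilised. The forecaster concluded that the value would be very negative.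

Before any energy is quoted its convention must be fixed: the level is ωB97M-V/def2-TZVP//B3LYP-D3(BJ)/def2-SVP in the gas phase and the energies are given in electronic energy, unless something else is named; a barrier is counted from the separated molecules. Under that convention the cycloaddition has a barrier of 8.8 kcal/mol in electronic energy above the separated molecules at ωB97M-V/def2-TZVP//B3LYP-D3(BJ)/def2-SVP in the gas phase. On the activation energy, the blind forecast of 11.0 kcal/mol for the barrier in electronic energy above the separated molecules at ωB97M-V/def2-TZVP//B3LYP-D3(BJ)/def2-SVP in the gas phase came out 2.2 kcal/mol too high. Across the whole step the calculation finds a -115.6 kcal/mol reaction energy in electronic energy between the separate, relaxed molecules of the two sides at ωB97M-V/def2-TZVP//B3LYP-D3(BJ)/def2-SVP in the gas phase. The blind forecast of -76.0 kcal/mol for the reaction energy in electronic energy between the separate, relaxed molecules of the two sides at ωB97M-V/def2-TZVP//B3LYP-D3(BJ)/def2-SVP in the gas phase came out 39.6 kcal/mol too high.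

The same saddle point can also be referred to another starting point. The two partners form a complex on their way to it, and from there the computed figure is a barrier of 11.9 kcal/mol in electronic energy above the complex of the two partners at ωB97M-V/def2-TZVP//B3LYP-D3(BJ)/def2-SVP in the gas phase. At the level used for the geometries, counted from the complex of the two partners the barrier in electronic energy at B3LYP-D3(BJ)/def2-SVP in the gas phase is 4.2 kcal/mol higher than counted from the separated molecules. Keep basis-set superposition in mind: with a double-zeta basis, partners that sit close use each other's basis functions, so the complex and the saddle point both come out a few kcal/mol too low relative to the separated molecules.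

Next comes the choice of level, with the geometries left unchanged: the barrier in electronic energy above the separated molecules in the gas phase, always with the saddle point and the minima on both sides as optimised at B3LYP-D3(BJ)/def2-SVP, comes to 5.7 kcal/mol at B3LYP-D3(BJ)/def2-SVP, 11.8 kcal/mol at B3LYP/6-31G(d), 10.5 kcal/mol at M06-2X/def2-TZVP and 8.8 kcal/mol at ωB97M-V/def2-TZVP. Set against the geometry's own level, going from B3LYP-D3(BJ)/def2-SVP to B3LYP/6-31G(d)//B3LYP-D3(BJ)/def2-SVP, in electronic energy in the gas phase, raises the barrier, counted from the separated molecules, by 6.1 kcal/mol. Likewise, going from B3LYP-D3(BJ)/def2-SVP to M06-2X/def2-TZVP//B3LYP-D3(BJ)/def2-SVP, in electronic energy in the gas phase, raises the barrier, counted from the separated molecules, by 4.7 kcal/mol.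

The medium is the remaining variable treated. For the polar solvent, going from the gas phase to the SMD (solvation model based on density) continuum model of acetonitrile at B3LYP-D3(BJ)/def2-SVP, in electronic energy, moves the barrier, counted from the separated molecules, by 0.9 kcal/mol, which counts as about the same. For the nonpolar one, going from the gas phase to the SMD (solvation model based on density) continuum model of toluene at B3LYP-D3(BJ)/def2-SVP, in electronic energy, moves the barrier, counted from the separated molecules, by 0.9 kcal/mol, which counts as about the same.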